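`CC1(C(=O)C(F)(F)F)CC[C:3](=[O+:8][O-:7])[CH2:4]C1`

H4-O7 has to be made and H4-C4 has to be broken in `CC1(C(=O)C(F)(F)F)CC[C:3](=[O+:8][O-:7])[CH2:4]C1>>C[C@@]1(C(=O)C(F)(F)F)CC[C:3]([O:8][OH:7])=[CH:4]C1`. The step drawn here, read from left to right, is a 1,4-shift of a hydrogen from the syn alkyl group of a carbonyl oxide to its end oxygen.

The reactant is a carbonyl oxide built on a six-membered carbon ring. The ring carbon C3 carries the oxide end: a double bond from C3 to O8, then a single bond from O8 to O7. As drawn, O8 bears the formal positive charge and O7 the formal negative charge, and the molecule as a whole is neutral. C4 is a ring methylene next to C3, and H4 is one of its two hydrogens. The other ring neighbour of C3 is a methylene as well. Three bonds from C3 in either direction round the ring stands a quaternary carbon, which bears a methyl group and a trifluoroacetyl group, a ketone carbonyl joined to a trifluoromethyl group.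

H4-C4 breaks and H4-O7 forms, which carries H4 from the ring carbon C4 to the end oxygen O7. C4-C3 rises to a double bond and C3-O8 drops to a single bond. The product is a vinyl hydroperoxide: C3 now bears the oxygen chain O8 and O7 ending in H4, C4 bears a single hydrogen, and the formal charges are gone.

Geometries from B3LYP-D3(BJ)/def2-SVP; on them electronic energies in the gas phase, barriers from the reactant at its lowest located minimum. From M06-2X/def2-TZVP to ωB97M-V/def2-TZVP this step's barrier goes from 15.0 kcal/mol to 14.1 kcal/mol: by -0.9 kcal/mol. The median move among 63 steps of its class computed alike is -1.0 kcal/mol; eight of ten moves range from -1.2 kcal/mol to -0.7 kcal/mol: this step lies inside that span. The class's median added to the barrier at M06-2X/def2-TZVP estimates the barrier at ωB97M-V/def2-TZVP for a next step computed alike, 0.3 kcal/mol being the allowance: the sum lay that near in eight of ten or more of the steps counted. Taken as it is, this step's barrier at M06-2X/def2-TZVP misses the one at ωB97M-V/def2-TZVP by 0.9 kcal/mol; after the median is added the sum, 14.0 kcal/mol, stands 0.1 kcal/mol away, within the allowance. The 63 steps counted do not include this step.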